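Notes to self on the acyl shift in `C=C(C)CNC(C)=O`, labelled `C[C:8](=O)[NH:5]C[C:4](C)=[CH2:3]`.

Start with what the drawing shows. N5 is an amide nitrogen: it carries one hydrogen, the acetyl carbon C8 and a methylene group. That methylene links N5 to C4. C4 is the inner alkene carbon and also bears a methyl group; C3 is the terminal methylene end of the double bond. C8 has its carbonyl oxygen and its own methyl group.

The product is `C[C:8](=O)[CH2:3][C:4]1(C)C[NH:5]1`. Reading the two structures against each other: N5-C4 forms, and with the linking methylene already in place this closes a three-membered ring of nitrogen and two carbons. C8-C3 forms, so the acetyl group ends up on carbon and becomes a ketone. N5-C8 breaks, which takes the amide apart. C4-C3 drops to a single bond. N5 keeps its hydrogen throughout. At the saddle point the reacting atoms N5, C8, C3 and C4 form a ring of four atoms.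

Questions to carry forward. How high is the barrier for moving an acetyl group from nitrogen to carbon across that ring of four? What does the step cost from one minimum to the other? And how does each number depend on the level that is named with it?

Convention for everything below: the level is B3LYP-D3(BJ)/def2-SVP in the gas phase and the energies are given in electronic energy, unless something else is named; a barrier is counted from the minimum at the reactant end of the path. The saddle point and the minima on both sides were optimised there; every other level is a single point on those structures.

At the geometry's own level the calculation finds a barrier of 72.4 kcal/mol in electronic energy above the minimum at the reactant end of the path at B3LYP-D3(BJ)/def2-SVP in the gas phase. The step itself comes out with a 23.6 kcal/mol reaction energy in electronic energy between the minima at the two ends of the path at B3LYP-D3(BJ)/def2-SVP in the gas phase.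

Next, the variant that has the same basis set. The result is a barrier of 72.9 kcal/mol in electronic energy above the minimum at the reactant end of the path at B3LYP/def2-SVP//B3LYP-D3(BJ)/def2-SVP in the gas phase. As for the shift, set against B3LYP-D3(BJ)/def2-SVP, B3LYP/def2-SVP//B3LYP-D3(BJ)/def2-SVP moves the barrier, counted from the minimum at the reactant end of the path, by 0.5 kcal/mol, which counts as about the same, both in electronic energy in the gas phase. The energy of the step is a 23.6 kcal/mol reaction energy in electronic energy between the minima at the two ends of the path at B3LYP/def2-SVP//B3LYP-D3(BJ)/def2-SVP in the gas phase.

Now the two levels with the other basis set. The single points yield a barrier of 72.1 kcal/mol in electronic energy above the minimum at the reactant end of the path at M06-2X/def2-TZVP//B3LYP-D3(BJ)/def2-SVP in the gas phase. Set against B3LYP-D3(BJ)/def2-SVP, M06-2X/def2-TZVP//B3LYP-D3(BJ)/def2-SVP moves the barrier, counted from the minimum at the reactant end of the path, by 0.4 kcal/mol, which counts as about the same, both in electronic energy in the gas phase. Between the end points I get an 18.8 kcal/mol reaction energy in electronic energy between the minima at the two ends of the path at M06-2X/def2-TZVP//B3LYP-D3(BJ)/def2-SVP in the gas phase.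

For the remaining level, the computed value is a barrier of 71.1 kcal/mol in electronic energy above the minimum at the reactant end of the path at ωB97M-V/def2-TZVP//B3LYP-D3(BJ)/def2-SVP in the gas phase. The reaction energy to note beside it is a 19.5 kcal/mol reaction energy in electronic energy between the minima at the two ends of the path at ωB97M-V/def2-TZVP//B3LYP-D3(BJ)/def2-SVP in the gas phase. Set against B3LYP-D3(BJ)/def2-SVP, ωB97M-V/def2-TZVP//B3LYP-D3(BJ)/def2-SVP lowers the barrier, counted from the minimum at the reactant end of the path, by 1.3 kcal/mol, both in electronic energy in the gas phase.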